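Take a look at the reaction as drawn, with its atoms labelled: `c1csc([CH:10]=[CH2:2])n1.O=[N+]([O-])c1ccc([C:5](=[O:6])[O:7][OH:3])cc1>>c1csc([C@@H:10]2[CH2:2][O:3]2)n1.O=[N+]([O-])c1ccc([C:5]([OH:6])=[O:7])cc1`. On the left you have two molecules. One, `C=Cc1nccs1`, is a five-membered ring holding sulfur and nitrogen, with a vinyl group on the ring carbon that lies between those two atoms. The other, `O=C(OO)c1ccc([N+](=O)[O-])cc1`, is a benzene ring with a nitro group on one carbon and, opposite it, a carbonyl carbon that carries a chain of two oxygens, the outer one bearing a hydrogen.

Now the labels. C10 is the vinyl carbon bonded to the ring, and C2 is the methylene end of the same double bond. C5 is the carbonyl carbon, O6 is its doubly bonded oxygen, and O7 is the oxygen of the chain bonded to C5. O3 is bonded to O7 and carries H3.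

The step drawn here, read from left to right, is an epoxidation of an alkene by a peracid (the Prilezhaev reaction).

Read the right-hand side and you can list the changes. C2-O3 forms, C10-O3 forms, and O3-O7 breaks. The right-hand side has a three-membered ring of two carbons and one oxygen. O3-H3 breaks as well, and H3-O6 forms. C2-C10 drops to a single bond, O7-C5 rises to a double bond, and C5-O6 drops to a single bond. Two matters stand open for you: where the transition state lies, and in what order these bonds change.

Let's walk the path from the reactant end. You need two conventions for that. For the energies, read every energy as electronic energy at B3LYP-D3(BJ)/def2-SVP in the gas phase unless the sentence names something else, and every barrier as measured from the complex of the two partners. For the bonds, bond orders are Wiberg bond orders in the IAO basis and charges are IAO charges.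

Watch O3 and the atoms around it: C2, C10, H3, O6 and O7. 25% of the way along the stretch of the path in which the bonds change the electronic energy at B3LYP-D3(BJ)/def2-SVP in the gas phase lies 21.0 kcal/mol above the complex of the two partners; C2-O3 measures 2.00 Å (bond order 0.32), C10-O3 measures 2.35 Å (0.16), H3-O6 measures 1.70 Å (0.12), O3-H3 measures 1.00 Å (0.74), O3-O7 measures 1.76 Å (0.60).

Where does the transition state lie? The transition state is reached at 29% of the stretch of the path in which the bonds change. How high is it? The calculation gives a 21.2 kcal/mol barrier at B3LYP-D3(BJ)/def2-SVP in the gas phase, in electronic energy, above the complex of the two partners. Beside it stands a 30.4 kcal/mol barrier at ωB97M-V/def2-TZVP//B3LYP-D3(BJ)/def2-SVP in the gas phase, in electronic energy, above the complex of the two partners. How far have the changing bonds come at that point? Early or late is judged here by the bond orders: on average the several forming and breaking bonds have come 24% of their way at the transition state (early under 40%, late over 60%), which makes it early; the place on the way, in per cent of the stretch, is a second measure.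

Do the bonds change together or one after the other? Along the path C10-O3 lags behind O3-O7, and along the path C10-O3 lags behind C2-O3. For O3-H3, along the path O3-H3 lags behind O3-O7, and along the path O3-H3 lags behind C2-O3. As for H3, along the path H3-O6 and O3-H3 change together. Along the path the bonds change in one stage.

At what point of the stretch does each bond reach its midpoint? O3-O7 is half changed at 32% of the stretch of the path in which the bonds change, C2-O3 is half changed at 35% of that stretch, and C10-O3 is half changed at 74% of that stretch. On the hydrogen side, O3-H3 is half changed at 84% of that stretch, and H3-O6 is half changed at 84% of that stretch.

Now keep your eye on H3, bonded to O3 on the left and to O6 on the right. 99% of the way along the stretch of the path in which the bonds change the electronic energy at B3LYP-D3(BJ)/def2-SVP in the gas phase lies 24.5 kcal/mol below the complex of the two partners; C2-O3 measures 1.40 Å (bond order 0.96), C10-O3 measures 1.72 Å (0.75), H3-O6 measures 1.00 Å (0.69), O3-H3 measures 1.60 Å (0.16), O3-O7 measures 2.40 Å (0.02). At 99% of that stretch the path is not yet at its end: the energy there lies 25.2 kcal/mol above the minimum at the product end of the path. For the step as drawn, the calculation finds a reaction energy of -49.7 kcal/mol at B3LYP-D3(BJ)/def2-SVP in the gas phase, in electronic energy, between the minima at the two ends of the path.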